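Two bonds have to be made in `C1CC1[N+:2](=[CH2:6])[O-:5].FC(F)[C:3]1=[CH:1]CCC1>>FC(F)[C@@:3]12CCC[C@@H:1]1[CH2:6][N:2](C1CC1)[O:5]2`: C6-C1 and O5-C3. No bond is drawn as lost outright; C6-N2 drops to a single bond and C1-C3 drops to a single bond, while N2-O5 is drawn as a single bond on both sides. On the left stands `[CH2:6]=[N+:2]([O-:5])C1CC1`, in which N2 carries a cyclopropyl ring, the methylene end C6 and O5, with a positive formal charge on N2 and a negative one on O5. Beside it stands `FC(F)[C:3]1=[CH:1]CCC1`, a five-membered carbon ring in which C3 bears the difluoromethyl group and C1 bears one hydrogen. On the right, `FC(F)[C@@:3]12CCC[C@@H:1]1[CH2:6][N:2](C1CC1)[O:5]2` holds a new ring running through C6, N2, O5, C3 and C1, and that ring shares C1-C3 with the old carbon ring. N2 there keeps its cyclopropyl ring and carries no formal charge, and neither does O5; C3 now carries the difluoromethyl group, O5, C1 and a ring carbon. C1 now carries C6, C3, a ring carbon and one hydrogen.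

As drawn, from left to right, this step is a 1,3-dipolar cycloaddition of a nitrone to an alkene. The group on the reacting carbon of the ring sits under the dipole's middle atom, and the ring that holds the reacting double bond points away from that atom.

The drawing fixes which atoms meet and leaves open where on the path the energy peaks and what that peak costs. What follows is electronic energy at B3LYP-D3(BJ)/def2-SVP in the gas phase, with each barrier counted from the complex of the two partners, wherever nothing else is named. Bond orders are Wiberg bond orders in the IAO basis and charges are IAO charges.

Where does the transition state lie? The transition state comes at 46% of the stretch of the path in which the bonds change. The pairs to look at there are C6 with C1 and O5 with C3: 46% into the stretch of the path in which the bonds change, the electronic energy at B3LYP-D3(BJ)/def2-SVP in the gas phase stands at 12.7 kcal/mol above the complex of the two partners; C6-C1 is 2.16 Å long (bond order 0.41), O5-C3 is 2.15 Å long (0.30).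

How high is that barrier? The calculation gives a barrier of 12.7 kcal/mol in electronic energy above the complex of the two partners at B3LYP-D3(BJ)/def2-SVP in the gas phase. Beside it stands a barrier of 16.0 kcal/mol in electronic energy above the complex of the two partners at ωB97M-V/def2-TZVP//B3LYP-D3(BJ)/def2-SVP in the gas phase.

How far have the forming bonds come at that point, counted in bond order? At the transition state the two forming bonds stand, on average, at 36% of their change in bond order; under 40% counts as early and over 60% as late, so it is early; the per cent of the stretch measures something else, the place on the way. Along the path the bonds change in one stage.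

Then look again at C6 with C1 and O5 with C3: 98% into the stretch of the path in which the bonds change, the electronic energy at B3LYP-D3(BJ)/def2-SVP in the gas phase stands at 17.0 kcal/mol below the complex of the two partners; C6-C1 is 1.58 Å long (bond order 0.95), O5-C3 is 1.57 Å long (0.84). The point at 98% of that stretch is not the path's end: its energy stands 7.6 kcal/mol above the minimum at the product end of the path. The step has a -24.6 kcal/mol reaction energy in electronic energy between the minima at the two ends of the path at B3LYP-D3(BJ)/def2-SVP in the gas phase.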